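`[CH:1]#[N+:7][S-:3].C[C:4](C)=[CH:6]c1cccc(Cl)c1>>C[C:4]1(C)[S:3][N:7]=[CH:1][C@H:6]1c1cccc(Cl)c1`

`[CH:1]#[N+:7][S-:3].C[C:4](C)=[CH:6]c1c(F)c(F)c(F)c(F)c1F>>C[C:4]1(C)[S:3][N:7]=[CH:1][C@@H:6]1c1c(F)c(F)c(F)c(F)c1F`

Read from left to right, both reactions drawn here are of one class: each is a 1,3-dipolar cycloaddition of a nitrile sulfide to an alkene.

One change between the two drawings: the aryl group on C6 is 3-chlorophenyl in the 3-chlorophenyl member and pentafluorophenyl in the pentafluorophenyl member. The nitrile sulfide is the same molecule in both: a chain of C1, N7 and S3, with one hydrogen on C1, a triple bond between C1 and N7, a formal positive charge on N7 and a formal negative charge on S3. In the alkene, C4 carries two methyl groups, C6 carries one hydrogen and the aryl ring, and a double bond joins C4 and C6.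

Both members make the same new bonds: C1-C6 forms and S3-C4 forms. Nothing is drawn as breaking. C6-C4 drops to a single bond. C1-N7, triple in the nitrile sulfide, is drawn as a double bond in the product.

Where the change sits: the aryl group hangs directly on C6, an atom that gains a bond. In the 3-chlorophenyl member, one chlorine stands meta to the ring carbon attached to C6, and the other four ring positions hold hydrogen. In the pentafluorophenyl member, all five of those positions hold fluorine.

Each product is a five-membered ring of one sulfur, one nitrogen and three carbons. Going round it from C4, which holds the two methyl groups: S3, N7, C1, C6. C6 keeps its hydrogen and aryl group and is drawn as a stereocentre.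

The two barriers have the same kind of zero: the separated molecules; no lower barrier is named where the two lie within 1.0 kcal/mol; one set of geometries, from B3LYP-D3(BJ)/def2-SVP, serves both levels; the barriers are given in electronic energy, in the gas phase.

The barriers at B3LYP-D3(BJ)/def2-SVP are 5.2 kcal/mol for the 3-chlorophenyl member and 6.0 kcal/mol for the pentafluorophenyl member; the gap, 0.8 kcal/mol, is too close to call.

At ωB97M-V/def2-TZVP, the 3-chlorophenyl member has a barrier of 10.1 kcal/mol and the pentafluorophenyl member one of 11.6 kcal/mol; the gap is 1.5 kcal/mol, and the lower barrier is the 3-chlorophenyl member's.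

From B3LYP-D3(BJ)/def2-SVP to ωB97M-V/def2-TZVP the 3-chlorophenyl member's barrier moves by +4.9 kcal/mol and the pentafluorophenyl member's by +5.6 kcal/mol; with its sign, as the pentafluorophenyl member's barrier less the 3-chlorophenyl member's, the gap reads +0.8 kcal/mol and then +1.5 kcal/mol: a move of 0.7 kcal/mol.

Taking the counted pairs of the class together, 522 pairs of 364 reactions, the sizes of the moves have these medians: 5.1 kcal/mol for a barrier, 0.4 kcal/mol for a gap; for eight of ten gaps the move is 0.8 kcal/mol or less; where the gap is called at B3LYP-D3(BJ)/def2-SVP, in 284 pairs, the order holds at ωB97M-V/def2-TZVP in 243, turns in none and is too close to call in 41; the count takes in this pair too.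

Should a further pair of this class come up, carry the gap over from B3LYP-D3(BJ)/def2-SVP to ωB97M-V/def2-TZVP unchanged and allow 0.8 kcal/mol, which covers eight cases of ten; the barriers themselves move at least twice as far: 5.1 kcal/mol in the median against 0.4 kcal/mol; the 0.8 kcal/mol comes from the spread of the gaps' moves and says nothing of the error of either level.

For this pair the gap's move is 0.7 kcal/mol: within the 0.8 kcal/mol that covers eight cases of ten; too close to call at B3LYP-D3(BJ)/def2-SVP, the pair's order is called at ωB97M-V/def2-TZVP: the 3-chlorophenyl member has the lower barrier.

How often such an estimate holds was counted on some computed cases of the class; for further cases it may hold less often.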